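You start where the forecaster started: with the structures, the bonds that change, the level and the medium, and with no number from the calculation. Here is the step as drawn: `COC(=O)O[C:2]1=[CH:4][C@H:3](c2ccccc2)[S:9](=O)(=O)[CH2:7]1>>COC(=O)O[C:2](/[CH:4]=[CH:3]/c1ccccc1)=[CH2:7].O=[S:9]=O`. As drawn, from left to right, this step is a cheletropic loss of sulfur dioxide from a 3-sulfolene to a diene.

What can you read off the drawing? The drawn ring has five atoms, one of them sulfur. S9 carries two oxygens and is bonded to C3 and C7. C3 bears the phenyl group, C2 bears the oxygen of the carbonate group, and C7 is a plain methylene. C3-S9 and C7-S9 both break. C4-C2 drops to a single bond, while C3-C4 and C2-C7 each rise to a double bond.

What should happen then? The forecaster reasoned that both carbon-sulfur bonds would break in one event. It reasoned that stretching two strong bonds should make the climb a real one, and that the growing pi system should pay back part of the cost. The forecaster argued that the phenyl group and the carbonate group would both ease the climb because they should stabilise the partly formed diene. The forecaster concluded with a figure for the barrier.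

And the two bonds, how should they compare? The forecaster reasoned that the phenyl group would spread the developing orbital at C3 into the aromatic ring, so C3-S9 should be stretched well beyond C7-S9. The forecaster thought that C7 would get only allylic help from C2, and that the oxygen there would do less than the phenyl group at C3. It guessed a length for each bond on that picture. What about the look of the saddle point as a whole? The forecaster judged that the diene would be only partly formed, and that the transition state would be central.

Now open the calculation and compare, one item at a time. The level is ωB97M-V/def2-TZVP//B3LYP-D3(BJ)/def2-SVP in the gas phase and the energies are given in electronic energy, unless something else is named; a barrier is counted from the reactant at its lowest located minimum. How high is the climb? The computed step has a barrier of 29.2 kcal/mol in electronic energy above the reactant at its lowest located minimum at ωB97M-V/def2-TZVP//B3LYP-D3(BJ)/def2-SVP in the gas phase. The blind forecast of 29.0 kcal/mol for the barrier in electronic energy above the reactant at its lowest located minimum at ωB97M-V/def2-TZVP//B3LYP-D3(BJ)/def2-SVP in the gas phase was 0.2 kcal/mol too low, which counts as a hit. The step as a whole carries a 14.0 kcal/mol reaction energy in electronic energy between the separate, relaxed molecules of the two sides at ωB97M-V/def2-TZVP//B3LYP-D3(BJ)/def2-SVP in the gas phase.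

Next you go to the geometry. Start with the bond at the phenyl group. The path runs from C3-S9 at 1.89 Å at the reactant end of the path to C3-S9 at 2.47 Å at the transition state. The forecast of 2.55 Å for C3-S9 was 0.08 Å too long, which counts as a hit. Now take the bond at the methylene. Here the path runs from C7-S9 at 1.84 Å at the reactant end of the path to C7-S9 at 2.14 Å at the transition state. The forecast of 2.25 Å for C7-S9 was 0.11 Å too long, which counts as a hit. Set side by side, C3-S9 at the transition state, 2.47 Å, is longer than C7-S9, 2.14 Å.

How far have these bonds come in electronic terms? For that you need bond orders and charges, and by bond order is meant the Wiberg bond order in the IAO basis, by charge the IAO charge, at B3LYP-D3(BJ)/def2-SVP. The two breaking bonds show a bond order of 0.25 for C3-S9 at the transition state and a bond order of 0.45 for C7-S9. Put as progress, C3-S9 stands at 63% of its change in bond order, and C7-S9 stands at 41% of its change in bond order. At the transition state, C3-S9 is further along than C7-S9.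

What about the carbon chain that becomes the diene? At the saddle point you read a bond order of 1.35 for C3-C4 at the transition state, a bond order of 1.25 for C2-C7 and a bond order of 1.48 for C4-C2. And the sulfur atom that leaves? Its charge runs from 1.89 e on S9 at the reactant end of the path to 1.51 e on S9 at the transition state. At the phenyl-bearing carbon you find -0.28 e on C3 at the reactant end of the path and then -0.14 e on C3 at the transition state.

Is there anything between the two ends of the path? The path has a single stage. The step has a synchronicity of 0.78 at the transition state. Where, then, does the saddle point sit? The two breaking bonds have made 52% of their change in bond order on average at the transition state. The blind forecast that the transition state would be central holds: the transition state is central.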